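`CC(C)/[CH:10]=[CH:8]/[N+](=O)[O-].FC(F)(F)[C:4](=[O:5])[O:3][OH:9]>>CC(C)[C@@H:10]1[C@@H:8]([N+](=O)[O-])[O:9]1.FC(F)(F)[C:4]([OH:5])=[O:3]`

`CC(C)/[CH:10]=[CH:8]/[N+](=O)[O-].C[C:4](=[O:5])[O:3][OH:9]>>CC(C)[C@H:10]1[C@H:8]([N+](=O)[O-])[O:9]1.C[C:4]([OH:5])=[O:3]`

The pair shown is made of two reactions of a single class: from left to right as drawn, an epoxidation of an alkene by a peracid (the Prilezhaev reaction) each time.

Same in both members: the alkene on the left-hand side, with a nitro group on C8 and an isopropyl group on C10, and the labelled peracid chain, in which O5 is double-bonded to C4, C4 is bonded to O3, O3 to O9 and O9 to H9. Each left-hand side is that alkene plus a peracid. Each right-hand side is an epoxide plus a carboxylic acid.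

Bonds new on the right, for both members: C10-O9 and C8-O9, which close a three-membered ring of C8, C10 and O9, and H9-O5, which makes O5 the hydroxyl oxygen of the acid. Bonds gone from the left: O9-H9 and O9-O3. In the drawing, C10-C8 drops to a single bond, O3-C4 rises to a double bond and C4-O5 drops to a single bond.

The one changed group: the trifluoromethyl member has a trifluoromethyl group on C4, and the methyl member has a methyl group there. On the left-hand side this group sits directly on C4, an atom whose bonds change, and it belongs to a separate molecule from C8 and C10. On the right-hand side it still sits directly on C4, now in the acid, a separate molecule from the epoxide ring.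

At neither level is a structure relaxed again: reactants and products stand as optimised at B3LYP-D3(BJ)/def2-SVP; a reaction energy is, for both members, the difference between the separate, relaxed molecules of the two sides, left-hand side subtracted from right-hand side; only the level changes; the reaction energies stay electronic and in the gas phase; reaction energies are ranked with their signs, the more negative being the lower, and not ranked at 1.0 kcal/mol or less apart.

At B3LYP-D3(BJ)/def2-SVP the reaction energy of the trifluoromethyl member is -51.7 kcal/mol and that of the methyl member -48.1 kcal/mol; the difference comes to 3.6 kcal/mol, and the lower value belongs to the trifluoromethyl member.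

At ωB97M-V/def2-TZVP, -53.5 kcal/mol is computed as the reaction energy of the trifluoromethyl member, -50.1 kcal/mol as that of the methyl member: a difference of 3.4 kcal/mol, and the trifluoromethyl member lies lower.

The difference, the methyl member's reaction energy less the trifluoromethyl member's, is itself a reaction energy: that of a formal exchange, the methyl member's reaction run forwards and the trifluoromethyl member's run backwards.

The step from B3LYP-D3(BJ)/def2-SVP to ωB97M-V/def2-TZVP changes the reaction energy of the trifluoromethyl member by -1.8 kcal/mol and that of the methyl member by -2.0 kcal/mol; the difference between the two changes by 0.2 kcal/mol, from +3.6 kcal/mol to +3.4 kcal/mol.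

From 412 reactions of this class 570 pairs were formed and counted: the median shift of a reaction energy is 1.8 kcal/mol in size, the median change of a difference 0.2 kcal/mol; eight in ten differences change by 0.5 kcal/mol or less; 314 pairs can be ranked at B3LYP-D3(BJ)/def2-SVP, and at ωB97M-V/def2-TZVP the ranking is unchanged in 289, reversed in none and lost, as too close, in 25; that count includes this pair.

In the case of one more pair from this class, the difference at ωB97M-V/def2-TZVP can be put equal to the one at B3LYP-D3(BJ)/def2-SVP, a rule that is off by 0.5 kcal/mol or less eight times out of ten; of the 314 ranked pairs the ranking survives in 289; single reaction energies are shifted at least twice as much, 1.8 kcal/mol against 0.2 kcal/mol in the median; the 0.5 kcal/mol reflects how the differences scatter, not how accurate either level is.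

Held against that rule, this pair's difference changes by 0.2 kcal/mol, within the rule's 0.5 kcal/mol; and the trifluoromethyl member keeps the lower reaction energy from B3LYP-D3(BJ)/def2-SVP to ωB97M-V/def2-TZVP.

How often such an estimate holds was counted on some computed cases of the class; for further cases it may hold less often.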